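The step as drawn: `CC(=O)Oc1ccc([C:1]#[N+:4][S-:8])cc1.CO[CH:7]=[CH2:9]>>CO[C@@H:7]1[C:1](c2ccc(OC(C)=O)cc2)=[N:4][S:8][CH2:9]1`. C1 carries a benzene ring whose para position holds an acetoxy group, and N4 links C1 to S8, with the positive formal charge on N4 and the negative one on S8. On the other partner, C7 carries a methoxy group through its oxygen, and C9 is a methylene end. C1-C7 forms and S8-C9 forms, so two bonds form; C7-C9 drops to a single bond, and C1-N4 is drawn triple on the left and double on the right. The product has a five-membered ring of three carbons, one nitrogen and one sulfur.

The step drawn here, read from left to right, is a 1,3-dipolar cycloaddition of a nitrile sulfide to an alkene.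

How high is the barrier of this step? What does that question mean once the kind of energy and the starting point of the count are both open?

The level is ωB97M-V/def2-TZVP//B3LYP-D3(BJ)/def2-SVP in the gas phase and the energies are given in electronic energy, unless something else is named; a barrier is counted from the separated molecules. Bare electronic energy comes first: the step has a barrier of 13.3 kcal/mol in electronic energy above the separated molecules at ωB97M-V/def2-TZVP//B3LYP-D3(BJ)/def2-SVP in the gas phase. With zero-point energy included, the step shows a barrier of 14.0 kcal/mol in electronic energy with zero-point energy above the separated molecules at ωB97M-V/def2-TZVP//B3LYP-D3(BJ)/def2-SVP in the gas phase. The enthalpy version is a barrier of 13.6 kcal/mol in enthalpy above the separated molecules at ωB97M-V/def2-TZVP//B3LYP-D3(BJ)/def2-SVP in the gas phase. Harmonic free energy is next, and the calculation puts it at a barrier of 26.6 kcal/mol in free energy (harmonic, 1 atm) above the separated molecules at ωB97M-V/def2-TZVP//B3LYP-D3(BJ)/def2-SVP in the gas phase. Treating the low modes after Grimme gives a barrier of 27.3 kcal/mol in free energy (low modes after Grimme, 1 atm) above the separated molecules at ωB97M-V/def2-TZVP//B3LYP-D3(BJ)/def2-SVP in the gas phase.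

The standard state of a free energy is the reference concentration or pressure at which each species is taken to be present. On the other standard state, the harmonic treatment stands at a barrier of 24.8 kcal/mol in free energy (harmonic, 1 M) above the separated molecules at ωB97M-V/def2-TZVP//B3LYP-D3(BJ)/def2-SVP in the gas phase, and the Grimme treatment stands at a barrier of 25.4 kcal/mol in free energy (low modes after Grimme, 1 M) above the separated molecules at ωB97M-V/def2-TZVP//B3LYP-D3(BJ)/def2-SVP in the gas phase.

Now, where does the count start? The two partners also form a complex, and that minimum at the reactant end of the path is a zero of its own. From that complex the step has a barrier of 19.9 kcal/mol in electronic energy above the complex of the two partners at ωB97M-V/def2-TZVP//B3LYP-D3(BJ)/def2-SVP in the gas phase. Its enthalpy counterpart is a barrier of 18.8 kcal/mol in enthalpy above the complex of the two partners at ωB97M-V/def2-TZVP//B3LYP-D3(BJ)/def2-SVP in the gas phase. For harmonic free energy, the same zero gives a barrier of 22.6 kcal/mol in free energy (harmonic, 1 atm) above the complex of the two partners at ωB97M-V/def2-TZVP//B3LYP-D3(BJ)/def2-SVP in the gas phase. With the Grimme treatment of the low modes, the step shows a barrier of 21.4 kcal/mol in free energy (low modes after Grimme, 1 atm) above the complex of the two partners at ωB97M-V/def2-TZVP//B3LYP-D3(BJ)/def2-SVP in the gas phase.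

How far apart do the two zeros lie? Counted from the complex of the two partners the barrier in electronic energy at B3LYP-D3(BJ)/def2-SVP in the gas phase is 8.7 kcal/mol higher than counted from the separated molecules. One caution: in a basis of this size each partner borrows the other's basis functions once the two are close, which lowers the complex and the transition state by a few kcal/mol against the separated molecules (basis-set superposition).

Where does the step lead? The step has a reaction energy of -40.7 kcal/mol in electronic energy between the minima at the two ends of the path at ωB97M-V/def2-TZVP//B3LYP-D3(BJ)/def2-SVP in the gas phase. The path has a reaction energy of -30.9 kcal/mol in electronic energy between the minima at the two ends of the path at B3LYP-D3(BJ)/def2-SVP in the gas phase.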